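The 4-cyanophenyl member is drawn as `[CH3:9][OH:7].N#Cc1ccc(C[CH:1]=[O:5])cc1>>[CH2:9]=[O:7].N#Cc1ccc(C[CH2:1][OH:5])cc1`, and the 3-fluorophenyl member as `[CH3:9][OH:7].Fc1cccc(C[CH:1]=[O:5])c1>>[CH2:9]=[O:7].Fc1cccc(C[CH2:1][OH:5])c1`.

As drawn, from left to right, either reaction is an uncatalysed transfer of two hydrogens from an alcohol to a carbonyl group.

A single group separates the two structures: the 4-cyanophenyl member carries a cyano group on its benzene ring, para to the ring carbon that bears the side chain, and the 3-fluorophenyl member carries a fluorine atom on that ring, meta to the same carbon. In both members the side chain is a methylene carbon joined to the aldehyde carbon C1, which is double-bonded to O5. The changed group stands on the ring, away from the reacting atoms: the methylene carbon lies between C1 and the ring, and no ring atom takes part in a bond that forms or breaks. The other reactant in both members is methanol, with H9 on its carbon C9 and H7 on its oxygen O7. H9 passes from C9 to C1: the H9-C9 bond breaks and the H9-C1 bond forms. H7 passes from O7 to O5: the O7-H7 bond breaks and the H7-O5 bond forms. C9-O7 rises to a double bond and C1-O5 drops to a single bond. The products are formaldehyde, built from C9 and O7, and a primary alcohol in which C1 bears the former H9 and O5 bears the former H7.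

The geometries come from B3LYP-D3(BJ)/def2-SVP for both kinds of energy, the harmonic frequencies from the same level; at 1.0 kcal/mol or less a gap counts as too close to call; the barriers are given at B3LYP-D3(BJ)/def2-SVP, in the gas phase, all of them; for either member a barrier is the height above the separated molecules; zero-point-corrected means that the zero-point energy of the harmonic vibrations is added to the electronic energy. The 4-cyanophenyl member comes to a barrier of 19.7 kcal/mol in electronic energy, the 3-fluorophenyl member to one of 21.0 kcal/mol; the 4-cyanophenyl member's is the lower by 1.3 kcal/mol. For the 4-cyanophenyl member the barrier in the zero-point-corrected energy is 17.8 kcal/mol, for the 3-fluorophenyl member it is 18.8 kcal/mol; with 1.0 kcal/mol between the two, the barriers are too close to call. The 4-cyanophenyl member's barrier moves by -1.9 kcal/mol from electronic energy to the zero-point-corrected energy, the 3-fluorophenyl member's by -2.2 kcal/mol; the gap between the two, counted as the 3-fluorophenyl member's barrier less the 4-cyanophenyl member's, changes from +1.3 kcal/mol to +1.0 kcal/mol, by 0.3 kcal/mol. Across 250 counted pairs of 226 reactions in this class, the median size of a barrier's move is 2.5 kcal/mol, that of a gap's move 0.2 kcal/mol; 0.3 kcal/mol or less is the move of eight gaps in ten; counted over the 136 pairs whose gap is called in electronic energy: the same order in the zero-point-corrected energy in 118, the other order in none, too close to call in 18; the count takes in this pair too. With a further pair of the class in view, what the gap is in electronic energy serves as the estimate in the zero-point-corrected energy, and eight of ten stay within 0.3 kcal/mol of that; the barriers themselves move at least twice as far: 2.5 kcal/mol in the median against 0.2 kcal/mol; these numbers are on the change of the kind of energy alone, not on how true the harmonic treatment is. The gap of this pair moves by 0.3 kcal/mol, which lies within the 0.3 kcal/mol that covers eight cases of ten; and the order that is called in electronic energy cannot be called in the zero-point-corrected energy.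

How often such an estimate holds was counted on some computed cases of the class; for further cases it may hold less often.

On the same geometries the more reliable ωB97M-V/def2-TZVP gives electronic barriers of 29.3 kcal/mol for the 4-cyanophenyl member and 29.7 kcal/mol for the 3-fluorophenyl member.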